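Two bonds have to be made in `O=C1CC[N+:5](=[CH2:6])[N-:8]1.C/[CH:9]=[N:1]/C>>C[C@H:9]1[CH2:6][N:5]2CCC(=O)[N:8]2[N:1]1C`: C6-C9 and N8-N1. The drawn double bond C6-N5 drops to a single bond, and the drawn double bond C9-N1 drops to a single bond. Every atom keeps its drawn neighbours, so nothing in the drawing breaks outright. The step drawn here, read from left to right, is a 1,3-dipolar cycloaddition of an azomethine imine to an imine. This way round is computed here as a rival to the other one; whether partners of these two kinds take it in an experiment is not said here.

The azomethine imine `[CH2:6]=[N+:5]1CCC(=O)[N-:8]1` is a five-membered ring built from N5, N8, a carbonyl carbon and two methylene carbons. N8 is bonded to the carbonyl carbon and carries the formal negative charge. N5 carries the formal positive charge and, outside the ring, the methylene carbon C6. In the imine `C/[CH:9]=[N:1]/C`, C9 bears one methyl group and one hydrogen, N1 bears one methyl group, and the double bond joins the two. In the product `C[C@H:9]1[CH2:6][N:5]2CCC(=O)[N:8]2[N:1]1C`, C6 is bonded to C9 and N8 to N1, so a second five-membered ring closes, with the atoms N5, C6, C9, N1 and N8. The two rings share N5 and N8. The calculation follows the exo transition state. Two matters stay open for the path to settle: the place of the transition state, and the sequence of the two new bonds.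

The energies and bond orders need their terms. Unless something else is named, an energy here is an electronic energy at B3LYP-D3(BJ)/def2-SVP in the gas phase, and a barrier is counted from the complex of the two partners. The bond orders are of Wiberg's kind, in the IAO basis.

Two atom pairs carry the account from here, C6 with C9 and N8 with N1. At 25% of the stretch of the path in which the bonds change the electronic energy at B3LYP-D3(BJ)/def2-SVP in the gas phase is 25.4 kcal/mol above the complex of the two partners, with C6-C9 at 2.15 Å (bond order 0.27), N8-N1 at 2.51 Å (0.13).

Where does the transition state lie? The transition state lies at 39% of the stretch of the path in which the bonds change. For the climb to it, the calculation gives a barrier in electronic energy above the complex of the two partners at B3LYP-D3(BJ)/def2-SVP in the gas phase that comes to 29.8 kcal/mol. Right beside it stands a barrier in electronic energy above the complex of the two partners at ωB97M-V/def2-TZVP//B3LYP-D3(BJ)/def2-SVP in the gas phase that comes to 33.8 kcal/mol.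

How far have the bond changes come at that saddle point? Judged by how far the bond changes have come at the transition state, 42% on average (under 40% early, over 60% late), the transition state is central; the per cent of the stretch says where it lies on the way, which is another measure. Which of the two new bonds has come further there? C6-C9 is further along than N8-N1 at the transition state.

Do the two new bonds change together or one after the other? Along the path C6-C9 changes before N8-N1. C6-C9 is half changed at 36% of the stretch of the path in which the bonds change, and N8-N1 is half changed at 63% of that stretch.

The same two pairs, C6 with C9 and N8 with N1, are the ones to read on the other side of the transition state. At 76% of the stretch of the path in which the bonds change the electronic energy at B3LYP-D3(BJ)/def2-SVP in the gas phase is 21.4 kcal/mol above the complex of the two partners, with C6-C9 at 1.58 Å (bond order 0.92), N8-N1 at 1.89 Å (0.64). The point at 76% of that stretch is not the path's end: its energy stands 20.1 kcal/mol above the minimum at the product end of the path. The step has a 1.3 kcal/mol reaction energy in electronic energy between the minima at the two ends of the path at B3LYP-D3(BJ)/def2-SVP in the gas phase. On the same geometries ωB97M-V/def2-TZVP gives this step a reaction energy of -2.4 kcal/mol. Whether the step is uphill or downhill therefore depends on the level.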